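`C[C:2](Cl)=[C:6]=O.CC(F)=[C:1]=[O:3]`

Which bonds have to be made and broken between C1, C2, C6 and O3 in `C[C:2](Cl)=[C:6]=O.CC(F)=[C:1]=[O:3]>>C/C(F)=[C:1]1\[C@@:2](C)(Cl)[C:6](=O)[O:3]1`?

The step drawn here, read from left to right, is a [2+2] cycloaddition of two ketenes to a 4-alkylidene beta-lactone (the diketene type).

Two bonds form. C2-C1 is a new carbon-carbon bond, and C6-O3 is a new carbon-oxygen bond. No bond breaks outright. Two double bonds of the reactants change instead: C2-C6 drops to a single bond, and C1-O3 drops to a single bond.

What are the two molecules? The one written on the left is a ketene with C6 as the middle carbon of its chain. C6 holds a double bond to C2 and a double bond to an oxygen atom that bears no label. The second molecule is also a ketene, with C1 as the middle carbon. C1 holds a double bond to O3 and a double bond to an unlabelled carbon.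

Which groups sit on or next to the reacting atoms? C2 carries a methyl group and a chlorine atom directly. C6 carries no group of its own beyond its oxygen, and it stands next to that chlorine-bearing carbon. The unlabelled carbon on C1 bears a methyl group and a fluorine atom, so both of these groups stand next to C1. O3 carries nothing beyond its bond to C1.

Which part of each molecule is used? From the chlorine-bearing ketene it is the carbon-carbon double bond C2-C6: C2 takes up C1, and C6 takes up O3. From the fluorine-bearing ketene it is the carbon-oxygen double bond C1-O3. Its carbon-carbon double bond stays as drawn, and so does the double bond from C6 to its unlabelled oxygen.

What does the product look like? It holds a four-membered ring, running from C1 to C2 to C6 to O3 and back to C1. C6 is now a ring carbonyl carbon. O3 is the ring oxygen, joined to C6 and C1. C1 keeps a double bond outside the ring, to the carbon with the methyl group and the fluorine atom. C2 has four different neighbours: the methyl group, the chlorine atom, C1 and C6. It is drawn with one configuration.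

A path was followed from the saddle point down to both ends. How far have C2-C1 and C6-O3 come at that saddle point, and where does this step stand among its like?

At B3LYP-D3(BJ)/def2-SVP in the gas phase: electronic energies, counted from the complex of the two partners; a bond's progress is the share made of its change in Wiberg bond order between the path's two ends. The step has a barrier of 17.7 kcal/mol and a reaction energy of -41.1 kcal/mol. The saddle point in numbers: C2-C1 1.95 Å (bond order 0.43) and C6-O3 2.44 Å (bond order 0.10).

The 251 steps of its class, computed alike, have a median of 33% for how far the two forming bonds have come at the saddle point, and eight of ten lie between 26% and 44%; here it is 26% on the mean: this step lies at the lower edge of that span. Cut in two at their median reaction energy, -30.8 kcal/mol, these steps part so: the more downhill half has its saddle points at a median of 28%, the other half at 39%: in this class the bonds have come less far at the saddle points of the more downhill steps; this step is of the more downhill half. Over 87 classes computed alike the classes' saddle points lie at a median of 27% in the most downhill third of the classes, by their median reaction energies (-107.9 kcal/mol to -31.5 kcal/mol), of 39% in the middle third and of 51% in the third at the uphill end (-9.5 kcal/mol to +39.7 kcal/mol); this step's class, at -30.8 kcal/mol, stands in the middle third; for related steps textbooks know this direction, the more downhill the earlier the saddle point, as the Hammond postulate. In 97 of every 100 steps of this step's class the bond that stands in C2-C1's place is further along at the saddle point than the one in C6-O3's, in 0 the other way round; in 3 the two are level or no call can be made; in this step C2-C1 is the further along.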